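`CO[B:7](OC)[CH2:4][CH:2]=[CH2:5].FC[CH:1]=[O:3]`

Two methoxy groups sit on boron B7 and a fluoromethyl group sits on the aldehyde carbon C1: `CO[B:7](OC)[CH2:4][CH:2]=[CH2:5].FC[CH:1]=[O:3]>>CO[B:7](OC)[O:3][C@@H:1](CF)[CH2:5][CH:2]=[CH2:4]`. The step drawn here, read from left to right, is an allylboration of an aldehyde.

One molecule, `[CH2:5]=[CH:2][CH2:4][B:7](OC)OC`, is dimethyl allylboronate. B7 carries its two methoxy oxygens and the methylene carbon C4. C4 is joined to C2, which bears one hydrogen and is the inner carbon of a terminal double bond. The outer end of that double bond is the methylene carbon C5. The other molecule, `[O:3]=[CH:1]CF`, is fluoroacetaldehyde: C1 carries one hydrogen, the fluoromethyl group and a double bond to O3.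

Two bonds form. C5-C1 is the new carbon-carbon bond, and it joins the outer end of the alkene to the aldehyde carbon. B7-O3 is the new boron-oxygen bond, and it joins the boron to the aldehyde oxygen. One bond breaks: C4-B7 is lost, and the boron comes off the carbon chain. The double bond of the allyl unit changes place: C5-C2 drops to a single bond and C2-C4 rises to a double bond. O3-C1 drops to a single bond as well. In the calculation, the saddle point holds C1, O3, B7, C4, C2 and C5 as a ring of six atoms, in a chair shape.

In the product, `[CH2:4]=[CH:2][CH2:5][C@H:1](CF)[O:3][B:7](OC)OC`, C1 now bears O3, C5, the fluoromethyl group and one hydrogen, and it is drawn with one defined configuration. B7 now bears three oxygens, and C4 is the methylene end of a terminal double bond.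

Gas phase, electronic energies, barriers from the complex of the two partners; the geometries come from B3LYP-D3(BJ)/def2-SVP. From the separated molecules this step's barrier at B3LYP-D3(BJ)/def2-SVP reads -1.5 kcal/mol: the minus sign means that the saddle point lies below them; they first bind to a complex 10.9 kcal/mol below them, and from that complex the barriers here are counted. One caution: in a basis of this size each partner borrows the other's basis functions once the two are close, which lowers the complex and the transition state by a few kcal/mol against the separated molecules (basis-set superposition). This step's barrier is 9.4 kcal/mol at B3LYP-D3(BJ)/def2-SVP and 12.6 kcal/mol at B3LYP-D3(BJ)/def2-TZVP: it moves by +3.2 kcal/mol. For that change the class's median is +3.2 kcal/mol over 112 steps computed alike; eight of ten lie between +2.5 kcal/mol and +3.6 kcal/mol; this step lies inside that span. The barrier at B3LYP-D3(BJ)/def2-SVP with the class's median added came within 0.7 kcal/mol of the barrier at B3LYP-D3(BJ)/def2-TZVP in eight of ten or more of these steps: allow for as much on a next step of the class. On this step itself 9.4 kcal/mol with the median added gives 12.6 kcal/mol, 0.0 kcal/mol from the 12.6 kcal/mol at B3LYP-D3(BJ)/def2-TZVP: within that allowance; with nothing added the two barriers lie 3.2 kcal/mol apart; this step is one of the 112 steps counted.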